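I read this the way I read any scheme on a colleague's desk. The forecaster had the drawing: the structures, the bonds that change, the level and the medium. It had no number from the calculation, neither an energy nor a distance.

The step is drawn like this: `c1c(cccc1)O[C@@:1](OC(C)(C)C)([O-:3])[NH2+:6][C@H](C(NCc1ccccc1)=O)c1oc2c(cccc2)c1.c1[c:10]([nH:2]ccc1)=[O:11]>>[OH:3][C@@:1](Oc1ccccc1)(OC(C)(C)C)[NH:6][C@@H](c1oc2ccccc2c1)C(NCc1ccccc1)=O.c1ccc[c:10]([OH:11])[n:2]1`

On the left, the substrate has a central carbon, C1, with four single bonds: to a tert-butoxy oxygen, to a phenoxy oxygen, to O3 and to N6. O3 bears a formal negative charge. N6 bears a formal positive charge, and H6 is one of its two hydrogens. N6 also carries a stereocentre with a benzyl amide group and a benzofuran ring. The second molecule, the pyridone, is a six-membered ring with H2 on the ring nitrogen N2 and the carbonyl oxygen O11 on C10, the carbon next to N2. On the right, O3 carries the former H2, N6 is neutral, O11 carries the former H6, and N2 has no hydrogen. Two bonds form, O3-H2 and H6-O11, and two break, N6-H6 and N2-H2.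

In kind, the step is a proton relay via 2-pyridone which converts a zwitterionic tetrahedral adduct into the neutral one.

The forecaster reasoned that an alkoxide and an ammonium on the same carbon should be very unstable. The forecaster argued that neutralising both charges should release a great deal of energy, for only a small tautomerization cost in the pyridone. The forecaster expected a very low barrier from this. The forecaster reasoned that the loss of stretching modes should lower the zero-point energy, and that the free-energy barrier should stay low too.

For the two hydrogens, the forecaster expected an uneven picture. The forecaster reasoned that O3 should pull H2 first as the strongest base present. The forecaster thought that growing pyridonate character at O11 should then pull H6 off N6. The forecaster expected H2 to be roughly shared between N2 and O3 at the saddle. The forecaster expected H6 to have moved less, with N6-H6 only modestly stretched. The forecaster reasoned that this second transfer should finish later.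

Both energies and geometries were computed with a neural network potential, OrbMol v2.

Throughout, energies are gas-phase free energy (low modes treated after Grimme, 298 K, 1 atm), measured from the reactant-side minimum, unless noted; at the start of the path the molecules lie together as one complex. For the energy of the step as a whole, the computation yields a reaction energy of -4.1 kcal/mol between the path's two minima, where the products stay together as one complex. For the climb, it has a barrier of 1.8 kcal/mol. The blind forecast of 3.0 kcal/mol for the barrier turned out 1.2 kcal/mol too high. The path started from a single initial conformer.

Now to the atoms, beginning with the two bonds that form. The products show O3-H2 of length 0.99 Å at the product end and an H6-O11 distance of 0.99 Å at the product end. H6-O11 in the transition state, 1.18 Å, is shorter than O3-H2, 1.37 Å.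

The Wiberg bond orders were computed with GFN2-xTB. For the forming bonds, the saddle point has a bond order of 0.26 for O3-H2 at the saddle and a bond order of 0.47 for H6-O11. Around C1 and on the pyridone ring, the same structure shows a bond order of 1.21 for C1-O3, a bond order of 0.83 for N6-C1 and a bond order of 1.32 for O11-C10. For the bonds that break, the saddle point has a bond order of 0.39 for N6-H6 and a bond order of 0.62 for N2-H2.

The lengths of those breaking bonds are what a chemist looking at this relay wants to see. The reactants show an N6-H6 length of 1.05 Å at the start of the path and an N2-H2 distance of 1.04 Å at the reactant end of the path. On the ammonium nitrogen, the saddle point has N6-H6 of length 1.33 Å at the saddle point. The guess of 1.15 Å for N6-H6 was 0.18 Å too short. On the pyridone nitrogen, the saddle point has N2-H2 of length 1.13 Å in the transition state. The forecast of 1.30 Å for N2-H2 was 0.17 Å too long. The potential stands in for ωB97M-V in def2-TZVPD. A correction fitted to DFT on similar steps lowered the energy of the saddle point by three tenths of a kcal/mol.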